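On the board we have one chain: an imine carbon at one end, then two saturated carbons, then an oxygen that carries a carbon with a formal negative charge, itself double-bonded to a positively charged amino group. Here it is with its products, an unsaturated imine and formamide: `[H]/N=C/[CH2:8][CH2:2][O:5][C-:3]=[NH2+]>>[H]/N=C/[CH:8]=[CH2:2].N[CH:3]=[O:5]`. C3-H8 forms, while H8-C8 and O5-C2 break, and the reacting atoms close a ring of five at the transition state. In the calculation, where the path ends, the product molecules lie side by side in one complex.

Bond by bond, the Wiberg order (IAO basis, at B3LYP-D3(BJ)/def2-SVP) at the reactant end of the path, then at the transition state, then at the product end: C3-H8 0.01, 0.41, 0.89; H8-C8 0.92, 0.48, 0.00; O5-C2 0.92, 0.60, 0.01; C3-O5 1.21, 1.48, 1.75; C8-C2 1.00, 1.21, 1.88.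

H8 is the hydrogen on C8, the saturated carbon that sits next to the imine carbon, and in our drawing it ends up on the formyl carbon of formamide. In the mode that belongs to the single imaginary frequency of 1118i cm-1 at the transition state, H8-C8 has the largest share of the stretching of the three forming and breaking bonds: 53%.

Atom by atom, the IAO charge, at B3LYP-D3(BJ)/def2-SVP, in e at the reactant end of the path, the transition state, the product end: C3 -0.05, 0.14, 0.32; H8 0.15, 0.16, 0.09; C8 -0.27, -0.34, -0.16; C2 -0.02, -0.07, -0.24; O5 -0.32, -0.34, -0.47.

C3 is the carbon drawn with the formal negative charge, held between O5 and the charged amino nitrogen, and we see that on the way to the transition state C3 has become more positive by 0.19 e: the largest such shift among the named atoms. The larger part of the shift in charge on the named atoms takes place after the transition state.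

Three of the changing bonds end at C3: the new bond to H8; the bond to O5, drawn single in the chain and double in the carbonyl group of formamide; and the bond to the amino nitrogen, drawn double in the chain and single in formamide. The Wiberg orders of an atom's own changing bonds within the reacting ring, summed at the reactant end of the path, then at the transition state, then at the product end: C3 (C3-H8 and C3-O5): 1.22, 1.89, 2.64, with a value at the transition state that is neither its lowest nor its highest by as much as 0.10.

For the passage of H8 across the five-membered ring and the release of the two fragments, the computed path has a barrier of 27.0 kcal/mol in electronic energy above the minimum at the reactant end of the path at ωB97M-V/def2-TZVP//B3LYP-D3(BJ)/def2-SVP in the gas phase.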